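`Clc1ccc(/[CH:6]=[CH:2]/[CH2:7][B:4](Cl)Cl)cc1>>Clc1ccc([C@H:6]([B:4](Cl)Cl)[CH:2]=[CH2:7])cc1`

`C[Si](C)(C)/[CH:6]=[CH:2]/[CH2:7][B:4](Cl)Cl>>C[Si](C)(C)[C@H:6]([CH:2]=[CH2:7])[B:4](Cl)Cl`

Read from left to right, both reactions drawn here are of one class: each is a 1,3-borotropic shift of an allylboron compound.

One change separates the two structures: the group on C6. In the 4-chlorophenyl member that group is a benzene ring, joined to C6 through a ring carbon, with a chlorine para to that carbon. In the trimethylsilyl member it is a silicon atom with three methyl groups, joined to C6 through the silicon. Everything else in the reactants is shared: C6 is double-bonded to C2, C2 is single-bonded to the methylene carbon C7, and C7 holds B4, a boron atom with two chlorines. So each reactant is a three-carbon chain with boron on C7 at one end and the varied group on C6 at the other.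

The bond changes are shared too: B4-C6 forms, B4-C7 breaks, C2-C6 drops to a single bond, and C7-C2 rises to a double bond. The varied group sits directly on a reacting atom: C6 is the carbon that takes the new bond to B4. In each product, C6 is a drawn stereocentre bearing the varied group, a hydrogen, B4 with its two chlorines, and C2. C2 and C7 now form a terminal vinyl unit.

Both members' barriers are counted from the reactant at its lowest located minimum; each structure is optimised at B3LYP-D3(BJ)/def2-SVP, and the harmonic frequencies are computed on it at the same level; the barriers are given at B3LYP-D3(BJ)/def2-SVP, in the gas phase, all of them; two barriers that lie 1.0 kcal/mol or less apart count as too close to call; 298.15 K and 1 atm, ideal gas, are the conditions of the free energies.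

In electronic energy, the 4-chlorophenyl member has a barrier of 26.1 kcal/mol and the trimethylsilyl member one of 21.2 kcal/mol: the trimethylsilyl member has the lower barrier, by 4.9 kcal/mol.

In free energy the barrier is 28.1 kcal/mol for the 4-chlorophenyl member and 23.8 kcal/mol for the trimethylsilyl member: the trimethylsilyl member has the lower barrier, by 4.3 kcal/mol.

Going from electronic energy to free energy, the barrier of the 4-chlorophenyl member moves by +2.0 kcal/mol, that of the trimethylsilyl member by +2.6 kcal/mol; with its sign, as the trimethylsilyl member's barrier less the 4-chlorophenyl member's, the gap reads -4.9 kcal/mol and then -4.3 kcal/mol: a move of 0.6 kcal/mol.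

Among 130 counted pairs that 95 reactions of the class form, a barrier's move has a median size of 2.2 kcal/mol, a gap's move one of 0.5 kcal/mol, and eight of ten gaps move by no more than 0.9 kcal/mol; the order that is called in electronic energy, in 88 pairs, stands in free energy in 82, is turned round in none and is too close to call in 6; this pair is among those counted.

For a further pair of this class, the gap in free energy is usually found within 0.9 kcal/mol of the gap in electronic energy; a barrier by itself moves by 2.2 kcal/mol in the median, at least twice as far as a gap (0.5 kcal/mol); none of these numbers says how accurate the harmonic treatment is.

The gap of this pair moves by 0.6 kcal/mol, which lies within the 0.9 kcal/mol that covers eight cases of ten; the trimethylsilyl member has the lower barrier in electronic energy and in free energy alike: the order holds.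

How often such an estimate holds was counted on some computed cases of the class; for further cases it may hold less often.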